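The question is how far along its path the saddle point of `C/[N:4]=[N+:6](\C)[N-:1]C1CC1.C1[CH:3]=[CH:2]1>>C[N:4]1[N:6](C)[N:1](C2CC2)[C@H:2]2C[C@@H:3]12` lies, and where that stands among the steps of its class.

Two bonds have to be made, N4-C3 and N1-C2, and none has to be broken. N4-N6 drops to a single bond, and C3-C2 drops to a single bond. As drawn, from left to right, this step is a 1,3-dipolar cycloaddition of an azimine to an alkene.

The azimine is `C/[N:4]=[N+:6](\C)[N-:1]C1CC1`, a chain of three nitrogen atoms: N4, N6 and N1. N4 is doubly bonded to N6 and carries a methyl group. N6, the middle atom, carries the formal positive charge and a second methyl group. N1 is singly bonded to N6, carries the formal negative charge and bears a cyclopropyl group, attached through one carbon of that three-membered ring. The alkene is cyclopropene, `[CH:2]1=[CH:3]C1`. Its atoms C3 and C2 are joined by the double bond, each bears one hydrogen, and a methylene group is bonded to both, which closes a three-membered ring. The alkene carbons thus carry that shared methylene group and their hydrogens and nothing else, while the ends of the nitrogen chain carry a methyl group at N4 and a cyclopropyl group at N1.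

In the product, `C[N:4]1[C@@H:3]2C[C@@H:2]2[N:1](C2CC2)[N:6]1C`, N4 is bonded to C3 and N1 is bonded to C2, so the nitrogen chain and the two former alkene carbons close a new ring. The three-membered ring with its methylene group stays in place, fused to the new ring at C3-C2. The groups on the nitrogens stay where they stood: methyl on N4, methyl on N6, cyclopropyl on N1. The formal charges are gone, and N6-N1 is drawn as a single bond on both sides.

The path runs through the exo arrangement: at the saddle point the reacting atoms form a ring of five atoms, and the methylene group bonded to both C3 and C2 points away from N6. How far have N4-C3 and N1-C2 come at that saddle point?

Energies are electronic, at B3LYP-D3(BJ)/def2-SVP in the gas phase, counted from the complex of the two partners; how far a bond has come means the share made of its change in Wiberg bond order between the path's two ends. This step's barrier is 11.2 kcal/mol and its reaction energy -47.3 kcal/mol. At the saddle point N4-C3 measures 2.16 Å (bond order 0.32) and N1-C2 measures 2.36 Å (bond order 0.26). There the two forming bonds have come 30% of their way on the mean; in its class, 227 steps computed alike, the median is 38% and eight of ten lie between 33% and 41%: this step lies under the lower end of that span. Of these steps the half with a reaction energy of -29.2 kcal/mol or under has its saddle points at a median of 37%, the other half at 39%: in this class the bonds have come less far at the saddle points of the more downhill steps; this step is of the more downhill half. Beside two other classes computed alike, from the most downhill on, each with its median reaction energy and the median of how far the bonds have come at its saddle points: 204 steps of the kind a 1,3-dipolar cycloaddition of an azide to an alkyne: -66.6 kcal/mol, 22%; this step's own class, 227 steps: -29.2 kcal/mol, 38%; 354 steps of the kind a four-electron ring opening of a 1-azetine: -6.3 kcal/mol, 47%. A next step of this step's class has 5 points to allow for around the class's median: eight of ten or more of its steps keep within that; less far the more downhill that next step is.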